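`CCC[N+:5]([BH3-:8])=[CH2:6]>>CCC[N:5]([BH2:8])[CH3:6]`

`COc1ccc([N+:5]([BH3-:8])=[CH2:6])cc1>>COc1ccc([N:5]([BH2:8])[CH3:6])cc1`

Taken from left to right as drawn, each of the two reactions is a hydride shift from boron to carbon in the Lewis adduct of a borane and an imine.

The same four atoms carry the change in the propyl member and in the 4-methoxyphenyl member: boron B8, nitrogen N5, carbon C6 and hydrogen H8. On the left-hand side of each reaction stands an adduct with two formal charges. N5 is positive and joined by a double bond to C6, a methylene end; B8 is negative, is bonded to N5 and bears three hydrogens, H8 among them. On the right-hand side stands a neutral molecule: N5 is uncharged and bonded to B8, which bears two hydrogens, and to C6, now a methyl carbon. The H8-C6 bond is new on the right-hand side, and the B8-H8 bond is lost. C6-N5 drops to a single bond. The one group changed is the substituent on N5, a propyl chain in the propyl member and a 4-methoxyphenyl ring in the 4-methoxyphenyl member. On both sides of each reaction that group sits on N5 itself, an atom whose bonds change, bonded to it through a carbon atom. In the 4-methoxyphenyl member the methoxy group stands further off, on the ring carbon opposite the one bonded to N5.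

The four reaction energies are electronic energies, computed for the gas phase; right-hand side less left-hand side, taken between the reactant and the product, each at its lowest located minimum: that is either member's reaction energy; two reaction energies within 1.0 kcal/mol of each other are too close to call; otherwise the more negative one is named as the lower; reactants and products keep the structures optimised at B3LYP-D3(BJ)/def2-SVP, at whichever level their energy is computed. Taken at B3LYP-D3(BJ)/def2-SVP, the reaction energy is -29.6 kcal/mol in the propyl member's case and -30.4 kcal/mol in the 4-methoxyphenyl member's: too close to call, the difference being 0.8 kcal/mol. At ωB97M-V/def2-TZVP the propyl member shows a reaction energy of -29.4 kcal/mol, the 4-methoxyphenyl member one of -31.0 kcal/mol; the two differ by 1.6 kcal/mol, with the 4-methoxyphenyl member the lower. The 4-methoxyphenyl member's reaction energy less the propyl member's equals the energy of an exchange on paper, in which the 4-methoxyphenyl member's reaction runs forwards and the propyl member's backwards. From B3LYP-D3(BJ)/def2-SVP to ωB97M-V/def2-TZVP, +0.2 kcal/mol is the shift of the propyl member's reaction energy and -0.6 kcal/mol that of the 4-methoxyphenyl member's; the difference was -0.8 kcal/mol and becomes -1.6 kcal/mol: a change of 0.8 kcal/mol. The count for this class covers 130 pairs built from 95 reactions: a reaction energy shifts by 0.3 kcal/mol in the median, a difference by 0.3 kcal/mol (sizes only); eight in ten differences change by 0.6 kcal/mol at most; 86 pairs can be ranked at B3LYP-D3(BJ)/def2-SVP, and at ωB97M-V/def2-TZVP the ranking is unchanged in 79, reversed in none and lost, as too close, in 7; this pair was itself counted for the class. For one more pair from the class, take the difference at ωB97M-V/def2-TZVP to be its value at B3LYP-D3(BJ)/def2-SVP: within 0.6 kcal/mol of that value eight times out of ten; in 79 of the 86 ranked pairs the lower member stays the same; for a single reaction energy the median shift, 0.3 kcal/mol, is not above the 0.3 kcal/mol by which a difference changes; the counts compare one setting with the other and give no verdict on either level. Held against that rule, this pair's difference changes by 0.8 kcal/mol, outside the rule's 0.6 kcal/mol; the call is too close at B3LYP-D3(BJ)/def2-SVP; at ωB97M-V/def2-TZVP the lower reaction energy belongs to the 4-methoxyphenyl member.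

How often such an estimate holds was counted on some computed cases of the class; for further cases it may hold less often.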